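What has to change, bond by bond, to turn the left side of `N#Cc1ccc([C:9]2=[C:5](C(F)(F)F)[CH2:2][N:7]=[N:4][CH2:3]2)cc1>>N#Cc1ccc([C:9]([C:5](C(F)(F)F)=[CH2:2])=[CH2:3])cc1.[N:7]#[N:4]` into its right side? C2-N7 and C3-N4 are the two bonds that break, and no pair of atoms that stands unbonded on the left is joined on the right. The step drawn here, read from left to right, is a retro-Diels-Alder loss of dinitrogen from a 3,6-dihydropyridazine to a diene. The left side is one molecule, a six-membered ring that runs C9, C5, C2, N7, N4, C3 and back to C9. It has two double bonds as drawn, C5-C9 between two carbons and N4-N7 between the two nitrogens. C2 and C3 are methylene carbons, each with two hydrogens. C5 carries a trifluoromethyl group, and C9 carries a phenyl ring with a cyano group para to C9. No atom on either side bears a formal charge. The right side is two molecules. One is dinitrogen, `[N:7]#[N:4]`, built from N7 and N4, and here N4-N7 rises to a triple bond. The other is the open-chain diene `[CH2:3]=[C:9]([C:5](=[CH2:2])C(F)(F)F)c1ccc(C#N)cc1`, a chain of four carbons in the sequence C2, C5, C9, C3, with a methylene end at C2 and another at C3. C2-C5 rises to a double bond, C9-C3 rises to a double bond, and C5-C9 drops to a single bond. C5 and C9 are the inner carbons of the diene, and neither is bonded to nitrogen on either side. With both carbon-nitrogen bonds gone, N7 and N4 leave as one unit, bonded to each other, and the six-membered ring is gone. The geometries come from B3LYP-D3(BJ)/def2-SVP and stay the same at both levels; electronic energies in the gas phase are used throughout; each reaction energy is taken between the separate, relaxed molecules of the two sides. At B3LYP-D3(BJ)/def2-SVP this step's reaction energy is -29.7 kcal/mol; at B3LYP-D3(BJ)/def2-TZVP it is -36.4 kcal/mol; that is a shift of -6.7 kcal/mol. In this class, with 345 steps counted, the same change of level shifts the reaction energy by -6.1 kcal/mol in the median, by -6.6 kcal/mol to -5.5 kcal/mol in eight of ten; this step is among those counted and lies under that span. On a further step of the class, the class's rule gives that step's reaction energy at B3LYP-D3(BJ)/def2-TZVP as the one at B3LYP-D3(BJ)/def2-SVP less 6.1 kcal/mol, give or take 0.6 kcal/mol, as far as that span reaches from the median; the margin is on the shift between the two levels alone, not on how accurate either level is. Worked on this step, -29.7 kcal/mol less 6.1 kcal/mol makes -35.8 kcal/mol, where B3LYP-D3(BJ)/def2-TZVP gives -36.4 kcal/mol, a gap of 0.6 kcal/mol, inside the margin; since the margin is the span's longer side, a step beyond the end nearer the median can still lie inside it.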